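Which bonds have to be made and broken in `C[C:7]1(C)[CH2:3][N:9](c2cccc([N+](=O)[O-])c2)[C:8]1=O>>C[C:7](C)=[CH2:3].O=[N+]([O-])c1cccc([N:9]=[C:8]=O)c1`?

As drawn, from left to right, this step is a [2+2] cycloreversion of a beta-lactam to an alkene and an isocyanate.

Which bonds go, and what replaces them? Two bonds break: C7-C8 and C3-N9. These two share no atom, and they lie on opposite sides of the ring. The product side joins no new pair of atoms. The remaining two ring bonds change instead: C7-C3 rises to a double bond, and N9-C8 rises to a double bond.

What is the molecule on the left? It is a single neutral molecule built on a four-membered ring of three carbon atoms and one nitrogen atom. The ring nitrogen and the carbonyl carbon are neighbours, which makes it a cyclic amide.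

What sits at the four reacting atoms? C7 carries two methyl groups and has no hydrogen. C3 is a methylene carbon with two hydrogens. C8 is the carbonyl carbon. N9 carries a phenyl ring, and that ring has a nitro group meta to N9.

What stands on the right? There are two separate molecules. One is a small hydrocarbon of four carbon atoms, whose double bond joins the methylene end C3 to the dimethyl-bearing C7. The other is the aryl isocyanate, in which C8 stands between N9 and the oxygen atom with a double bond to each.

Throughout this class one molecule becomes two; a single level serves throughout, B3LYP-D3(BJ)/def2-SVP in the gas phase, for geometries and harmonic frequencies too; the two reaction energies told here are taken between the separate, relaxed molecules of the two sides, as the product side's energy less the reactant side's; 298.15 K, every species an ideal gas at 1 atm; the entropy term means minus the temperature times the entropy of the product side less that of the reactant side, so lost entropy shows as a plus.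

In electronic energy the reaction energy is 20.8 kcal/mol, in free energy 3.5 kcal/mol: this step's correction comes to -17.3 kcal/mol.

One molecule ends as two, so vibration has turned into free motion: the entropy term alone comes to -14.2 kcal/mol; the rest of the correction, -3.1 kcal/mol, is zero-point energy and thermal enthalpy.

Over all 8,900 computed steps in which one molecule becomes two, whatever their class, none larger than 27 non-hydrogen atoms, the median correction is -15.2 kcal/mol, four in five from -17.1 kcal/mol to -13.4 kcal/mol; for a similar step of a class not counted here the rule by the count of molecules says: take 15.2 kcal/mol off its electronic reaction energy; margin 1.9 kcal/mol. That margin comes from the steps counted, most of which lose a small molecule, and does not hold for every class: many steps that split a molecule take off about 18 kcal/mol.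

-16.8 kcal/mol is the median correction of 46 counted steps of this one class; four in five of them lie from -17.9 kcal/mol to -16.2 kcal/mol; this step's own correction lies inside that range.

Knowing the class sharpens the estimate: take 16.8 kcal/mol off the electronic reaction energy of a further step to reach the one in free energy, margin 1.1 kcal/mol, the greatest distance from the median inside that range; at least four in five of the counted steps lie within it; a margin here is on the correction alone, not on the reaction energy's own accuracy.

This step by the count of molecules: 5.6 kcal/mol, against 3.5 kcal/mol from the calculation, a gap of 2.1 kcal/mol, outside the count's margin of 1.9 kcal/mol.

By the class's median, 20.8 kcal/mol less 16.8 kcal/mol, the estimate for this step is 4.0 kcal/mol: a gap of 0.5 kcal/mol to the computed 3.5 kcal/mol, inside the class's margin of 1.1 kcal/mol; on this step the class's rule is the closer of the two.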